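The two bonds to deal with in `C/[C:4](=[CH:1]/[C:7](C(F)(F)F)=[O:2])[O:6][CH:9]=O>>C[C:4](/[CH:1]=[C:7](/C(F)(F)F)[O:2][CH:9]=O)=[O:6]` are the ones at the formyl carbon C9: O2-C9 forms and O6-C9 breaks, and the formyl group passes from one oxygen to the other. The starting molecule is a formate ester of an enol, with a ketone carbonyl at the other end of its three-carbon stretch. C4 carries a methyl group and the ester oxygen O6, and it is double-bonded to C1. C1 carries one hydrogen and is joined to C7. C7 is the ketone carbon: it carries the trifluoromethyl group and is double-bonded to O2. C9 carries one hydrogen and a carbonyl oxygen of its own, and it is tied to the rest of the molecule through O6 alone. As the formyl group passes across, C4-O6 rises to a double bond and O2-C7 drops to a single bond. C7-C1 rises to a double bond and C1-C4 drops to a single bond. The product is a formate ester again, now through O2 on C7, and C4 is a ketone carbon bearing O6.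

Of this reaction's class 38 reactions are computed by us and summarised on a card (the numbers of one class's reactions, counted together); each is, as drawn, a 1,5-shift of an acyl group between the two oxygens of an enol ester of a 1,3-dicarbonyl compound; without exception they start from an enol formate, acetate or other ester formed at the acetyl group of a 1,3-diketone, or an enol acetate formed at the formyl group of a 3-oxoaldehyde; in all they have 9 to 13 non-hydrogen atoms. At ωB97M-V/def2-TZVP//B3LYP-D3(BJ)/def2-SVP in the gas phase, all energies are electronic; a barrier counts from the minimum at the reactant end of the path. On the card the middle eight tenths of the barriers run from 11.6 kcal/mol to 15.7 kcal/mol, around a median of 14.3 kcal/mol. On its own members, one left out at a time, the card's estimate errs by 1.5 kcal/mol on the mean and stays within two kcal/mol for 71% of them. For this reaction the estimate, the median of the other members, is 14.4 kcal/mol. 14.3 kcal/mol is the barrier from this reaction's own calculation. The range of eight in ten of the card's barriers has this one inside it. By 0.1 kcal/mol the estimate is too high: a miss smaller than the card's mean error, 1.5 kcal/mol. At the saddle point, the card has O2-C9 between 1.67 Å and 1.77 Å in eight of ten reactions and estimates 1.74 Å; calculated: 1.72 Å; the card has O6-C9 between 1.67 Å and 1.78 Å in eight of ten reactions and estimates 1.74 Å; calculated: 1.73 Å.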